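What can be read off the drawing before anything is assumed? In `CC(=O)c1cccc[c:2]1[N+:6]#[C-:8]>>CC(=O)c1cccc[c:2]1[C:8]#[N:6]`, the ring carbon C2 carries N6, and N6 is joined by a triple bond to the terminal C8. N6 bears a formal positive charge and C8 a formal negative one. The ring carbon next to C2 carries the acetyl group. On the right side, C8 sits on C2 and N6 is the terminal atom, so C2-C8 forms and C2-N6 breaks.

As drawn, from left to right, this step is a rearrangement of an isocyanide to a nitrile.

What would such a step have to pay for? The forecaster pictured the carbon-nitrogen unit pivoting through a triangular transition state. The forecaster reasoned that the bond from C2 to N6 would be largely broken while the new bond to C8 would be only partly formed. The forecaster thought the aryl carbon would migrate with its electron pair toward C8, so ring effects should stay small. It assumed that the acetyl group would add a small amount to the barrier. The forecaster expected a strongly exothermic step, because the nitrile would have both of these atoms in normal valence.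

Before any height means anything, what exactly is being counted? What follows is electronic energy at ωB97M-V/def2-TZVP on geometries from B3LYP-D3(BJ)/def2-SVP in the gas phase wherever nothing else is named, with each barrier counted from the reactant at its lowest located minimum.

How high is the saddle point, then? The calculation arrives at a barrier of 37.0 kcal/mol in electronic energy above the reactant at its lowest located minimum at ωB97M-V/def2-TZVP//B3LYP-D3(BJ)/def2-SVP in the gas phase. Concerning that height, the blind forecast of 38.0 kcal/mol for the barrier in electronic energy above the reactant at its lowest located minimum at ωB97M-V/def2-TZVP//B3LYP-D3(BJ)/def2-SVP in the gas phase was 1.0 kcal/mol too high, which counts as a hit.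

Is bare electronic energy the right quantity to quote? With the zero point included, the figure is a barrier of 35.3 kcal/mol in electronic energy with zero-point energy above the reactant at its lowest located minimum at ωB97M-V/def2-TZVP//B3LYP-D3(BJ)/def2-SVP in the gas phase. The enthalpy of activation is the heat content of the saddle point minus that of the reactant, with thermal motion included. Here it stands as a barrier of 35.2 kcal/mol in enthalpy above the reactant at its lowest located minimum at ωB97M-V/def2-TZVP//B3LYP-D3(BJ)/def2-SVP in the gas phase. Free energy brings a barrier of 35.9 kcal/mol in free energy (harmonic, 1 atm) above the reactant at its lowest located minimum at ωB97M-V/def2-TZVP//B3LYP-D3(BJ)/def2-SVP in the gas phase. Does the handling of low modes matter? That treatment yields a barrier of 35.7 kcal/mol in free energy (low modes after Grimme, 1 atm) above the reactant at its lowest located minimum at ωB97M-V/def2-TZVP//B3LYP-D3(BJ)/def2-SVP in the gas phase. And the standard state? The harmonic figure becomes a barrier of 35.9 kcal/mol in free energy (harmonic, 1 M) above the reactant at its lowest located minimum at ωB97M-V/def2-TZVP//B3LYP-D3(BJ)/def2-SVP in the gas phase. Its counterpart is a barrier of 35.7 kcal/mol in free energy (low modes after Grimme, 1 M) above the reactant at its lowest located minimum at ωB97M-V/def2-TZVP//B3LYP-D3(BJ)/def2-SVP in the gas phase.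

Could the choice of functional and basis set be doing the work? On the geometries optimised at B3LYP-D3(BJ)/def2-SVP, the saddle point's and those of the minima on both sides, the barrier in electronic energy above the reactant at its lowest located minimum in the gas phase comes to 42.0 kcal/mol at B3LYP-D3(BJ)/def2-SVP, 40.8 kcal/mol at PBE0-D3(BJ)/def2-SVP, 38.3 kcal/mol at ωB97X-D/6-311+G(d,p), 38.9 kcal/mol at ωB97X-D/def2-TZVP and 37.0 kcal/mol at ωB97M-V/def2-TZVP. Taking one change at a time, in electronic energy in the gas phase, the change from B3LYP-D3(BJ)/def2-SVP to PBE0-D3(BJ)/def2-SVP//B3LYP-D3(BJ)/def2-SVP lowers the barrier, counted from the reactant at its lowest located minimum, by 1.1 kcal/mol. Next, in electronic energy in the gas phase, the change from B3LYP-D3(BJ)/def2-SVP to ωB97X-D/def2-TZVP//B3LYP-D3(BJ)/def2-SVP lowers the barrier, counted from the reactant at its lowest located minimum, by 3.1 kcal/mol. Then, in electronic energy in the gas phase, the change from B3LYP-D3(BJ)/def2-SVP to ωB97X-D/6-311+G(d,p)//B3LYP-D3(BJ)/def2-SVP lowers the barrier, counted from the reactant at its lowest located minimum, by 3.7 kcal/mol.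

What does a continuum around the molecule do? Going from the gas phase to a conductor-like polarizable continuum model of toluene at B3LYP-D3(BJ)/def2-SVP, in electronic energy, moves the barrier, counted from the reactant at its lowest located minimum, by 0.4 kcal/mol, which counts as about the same. Also, going from the gas phase to the SMD (solvation model based on density) continuum model of toluene at B3LYP-D3(BJ)/def2-SVP, in electronic energy, moves the barrier, counted from the reactant at its lowest located minimum, by 0.2 kcal/mol, which counts as about the same. For the other continuum, going from the gas phase to a conductor-like polarizable continuum model of acetonitrile at B3LYP-D3(BJ)/def2-SVP, in electronic energy, moves the barrier, counted from the reactant at its lowest located minimum, by 0.8 kcal/mol, which counts as about the same. Its companion model remains: going from the gas phase to the SMD (solvation model based on density) continuum model of acetonitrile at B3LYP-D3(BJ)/def2-SVP, in electronic energy, moves the barrier, counted from the reactant at its lowest located minimum, by 0.3 kcal/mol, which counts as about the same.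

Where does the step lead? The path ends at a reaction energy of -20.0 kcal/mol in electronic energy between the minima at the two ends of the path at ωB97M-V/def2-TZVP//B3LYP-D3(BJ)/def2-SVP in the gas phase. A second count gives a reaction energy of -20.0 kcal/mol in electronic energy between the separate, relaxed molecules of the two sides at ωB97M-V/def2-TZVP//B3LYP-D3(BJ)/def2-SVP in the gas phase. The geometry's own level gives a reaction energy of -19.3 kcal/mol in electronic energy between the minima at the two ends of the path at B3LYP-D3(BJ)/def2-SVP in the gas phase. The blind forecast of -21.0 kcal/mol for the reaction energy in electronic energy between the separate, relaxed molecules of the two sides at ωB97M-V/def2-TZVP//B3LYP-D3(BJ)/def2-SVP in the gas phase was 1.0 kcal/mol too low, which counts as a hit.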